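Notes to self on one azide, one alkene and two ways of joining them. Start with the drawings. The azide is `C[N:4]=[N+:1]=[N-:5]`: N4 carries the methyl group, N1 is the middle nitrogen with nothing on it, and N5 is the bare terminal nitrogen. The alkene is `C[C:7](C)=[CH:6]C1CCC1`: C7 carries two methyl groups and no hydrogen, while C6 carries one hydrogen and a cyclobutyl group, a ring of four carbons.

N4 and N5 are the two nitrogens that bond to carbon, and N1 stays between them. That leaves two possible pairings. The pairing called methyl-bearing carbon at terminal nitrogen is drawn `C[N:4]=[N+:1]=[N-:5].C[C:7](C)=[CH:6]C1CCC1>>C[N:4]1[N:1]=[N:5][C:7](C)(C)[C@H:6]1C1CCC1`. Here N4-C6 forms and N5-C7 forms. In this product C7, with its two methyl groups, is bonded to the bare N5, and C6, with the cyclobutyl group, is bonded to the methylated N4. The pairing called methyl-bearing carbon at substituted nitrogen is drawn `C[N:4]=[N+:1]=[N-:5].C[C:7](C)=[CH:6]C1CCC1>>C[N:4]1[N:1]=[N:5][C@H:6](C2CCC2)[C:7]1(C)C`. Here N4-C7 forms and N5-C6 forms. In this product C7 is bonded to the methylated N4, and C6 is bonded to the bare N5. Either way the product holds a ring of five atoms: three nitrogens and two carbons. One definition for later: by bond order is meant the Wiberg bond order in the IAO basis, by charge the IAO charge, at B3LYP-D3(BJ)/def2-SVP. Going from drawing to drawing, N4-N1 drops to a single bond in both paths, and C6-C7 drops to a single bond as well.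

The forecaster reasoned that C7 would best stabilize positive charge. It thought that C6 would then be the nucleophilic end of the alkene. The forecaster reasoned that N5 would be the electrophilic end of the azide and that N4 would be the nucleophilic one. The forecaster expected that N5 would pair with C6 and that N4 would pair with C7. The forecaster judged that the methyl group on N4 would push back only weakly. The forecaster expected that the methyl-bearing carbon at substituted nitrogen path would have the lower barrier.

Unless something else is named, barriers are counted from the separated molecules and given in electronic energy, in the gas phase, at ωB97M-V/def2-TZVP//B3LYP-D3(BJ)/def2-SVP. The blind forecast that the methyl-bearing carbon at substituted nitrogen path would have the lower barrier does not hold: the barrier in electronic energy above the separated molecules at ωB97M-V/def2-TZVP//B3LYP-D3(BJ)/def2-SVP in the gas phase on the methyl-bearing carbon at substituted nitrogen path, 20.4 kcal/mol, and that on the methyl-bearing carbon at terminal nitrogen path, 20.7 kcal/mol, are about the same.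

Now the saddle points. In both, the reacting atoms form a ring of five atoms. The transition state is early in both paths. Taking the two forming bonds of the terminal-nitrogen pairing, N4-C6 at the transition state of the methyl-bearing carbon at terminal nitrogen path, 2.21 Å, is longer than N5-C7, 2.12 Å. Over on the other pairing, N5-C6 at the transition state of the methyl-bearing carbon at substituted nitrogen path, 2.14 Å, is shorter than N4-C7, 2.21 Å.

Now the gap between the paths: the barrier in electronic energy above the separated molecules at ωB97M-V/def2-TZVP//B3LYP-D3(BJ)/def2-SVP in the gas phase of the methyl-bearing carbon at terminal nitrogen path and that of the methyl-bearing carbon at substituted nitrogen path lie 0.3 kcal/mol apart, which counts as about the same. The methyl-bearing carbon at substituted nitrogen path and the methyl-bearing carbon at terminal nitrogen path lie too close to name a winner.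

Charges next, azide end of things at the start: the two paths are about the same in the charge on N4 and the charge on N5, all at the transition state. The alkene carbons are the place to look for a contrast. The methyl-bearing carbon at terminal nitrogen path has -0.10 e on C6 at the transition state of the methyl-bearing carbon at terminal nitrogen path and 0.03 e on C7. The methyl-bearing carbon at substituted nitrogen path has 0.07 e on C7 at the transition state of the methyl-bearing carbon at substituted nitrogen path and -0.15 e on C6.

A second pair of barriers is worth keeping in these notes: the barrier in electronic energy above the separated molecules at B3LYP-D3(BJ)/def2-SVP in the gas phase on the methyl-bearing carbon at substituted nitrogen path, 14.1 kcal/mol, and that on the methyl-bearing carbon at terminal nitrogen path, 14.3 kcal/mol, are about the same. Finally, the two products: the reaction energy in electronic energy between the separate, relaxed molecules of the two sides at ωB97M-V/def2-TZVP//B3LYP-D3(BJ)/def2-SVP in the gas phase on the methyl-bearing carbon at terminal nitrogen path, -34.7 kcal/mol, is lower than that on the methyl-bearing carbon at substituted nitrogen path, -33.5 kcal/mol.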